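`[CH:8]#[N+:1][O-:2].C[C:9](C)=[N:4]C(F)(F)F>>C[C:9]1(C)[O:2][N:1]=[CH:8][N:4]1C(F)(F)F`

`Br[C:8]#[N+:1][O-:2].C[C:9](C)=[N:4]C(F)(F)F>>C[C:9]1(C)[O:2][N:1]=[C:8](Br)[N:4]1C(F)(F)F`

As drawn, from left to right, either reaction is a 1,3-dipolar cycloaddition of a nitrile oxide to an imine.

The hydrogen member and the bromo member have the same imine and the same pair of new bonds. In the imine, C9 carries two methyl groups and is double-bonded to N4, and N4 carries a trifluoromethyl group. The other molecule is a nitrile oxide, an unbranched chain of three atoms: C8 is triple-bonded to N1, and N1 is single-bonded to O2, with a formal positive charge on N1 and a formal negative charge on O2. Two bonds form, C8-N4 and O2-C9. The C8-N1 triple bond drops to a double bond, and the N4-C9 double bond drops to a single bond. The one group that is changed stands on C8: the hydrogen member has a hydrogen atom there, the bromo member a bromine atom. C8 is itself a reacting atom, one that gains a bond to N4, so the changed group sits directly on an end of a forming bond. Each product is a neutral five-membered ring of C9, O2, N1, C8 and N4, with a double bond between N1 and C8; C8 bears hydrogen in the product of the hydrogen member and bromine in the product of the bromo member.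

One set of geometries, from B3LYP-D3(BJ)/def2-SVP, serves both kinds of energy, and the harmonic frequencies come from there too; the level B3LYP-D3(BJ)/def2-SVP and the gas phase apply to every barrier here; the two barriers have the same kind of zero: the separated molecules; two barriers that lie 1.0 kcal/mol or less apart count as too close to call; a free energy here means 298.15 K and an ideal gas at 1 atm for every molecule; at the saddle point the two molecules move as one: of two molecules' translation and rotation only one molecule's is left, and the free energy counts that loss where the electronic energy does not. The barriers in electronic energy are 8.8 kcal/mol for the hydrogen member and 5.0 kcal/mol for the bromo member: the two lie 3.8 kcal/mol apart, and the bromo member has the lower barrier. In free energy one finds a barrier of 22.1 kcal/mol for the hydrogen member and of 18.9 kcal/mol for the bromo member: the two lie 3.2 kcal/mol apart, and the bromo member has the lower barrier. With the change of the kind of energy the hydrogen member's barrier moves by +13.3 kcal/mol and the bromo member's by +13.9 kcal/mol; with its sign, as the bromo member's barrier less the hydrogen member's, the gap reads -3.8 kcal/mol and then -3.2 kcal/mol: a move of 0.6 kcal/mol. Over 70 counted pairs, made of 61 reactions of this class, barriers move by 13.1 kcal/mol in the median, gaps by 0.8 kcal/mol, each taken without its sign; in eight of ten pairs the gap moves by 1.5 kcal/mol at most; where the gap is called in electronic energy, in 59 pairs, the order holds in free energy in 46, turns in none and is too close to call in 13; this pair is one of those counted. When a further pair of the class is taken up, the gap in free energy is usually found within 1.5 kcal/mol of the gap in electronic energy; the barriers themselves move at least twice as far: 13.1 kcal/mol in the median against 0.8 kcal/mol; how true the harmonic treatment is lies outside these numbers. This pair's own move of the gap, 0.6 kcal/mol, lies within the 1.5 kcal/mol that covers eight cases of ten; the bromo member has the lower barrier in electronic energy and in free energy alike: the order holds.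

How often such an estimate holds was counted on some computed cases of the class; for further cases it may hold less often.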